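The groups at the reacting atoms can be read from the labelled drawing `Brc1ccc(-c2cc[c:1]([N+:3]#[C-:9])cc2)cc1>>Brc1ccc(-c2cc[c:1]([C:9]#[N:3])cc2)cc1`. The step drawn here, read from left to right, is a rearrangement of an isocyanide to a nitrile. The reactant, `[C-:9]#[N+:3][c:1]1ccc(-c2ccc(Br)cc2)cc1`, is a biphenyl: two six-membered carbon rings are joined by a single carbon-carbon bond, and each ring carries one substituent para to that bond. On one ring this substituent is a bromine atom; on the other it is an isocyano group, attached through N3 to the ring carbon C1. Both ring neighbours of C1 bear hydrogen, and the ring position para to C1 bears the bromine-substituted ring. N3 is bonded to C1 and, by a triple bond, to C9. C9 is the terminal atom of the group, with no hydrogen and no further substituent. As drawn, N3 carries a formal positive charge and C9 a formal negative charge. The product, `[N:3]#[C:9][c:1]1ccc(-c2ccc(Br)cc2)cc1`, is a biphenyl with a cyano group at C1 and bromine on the other ring. In this group, C9 is the atom attached to the ring, and it is joined by a triple bond to N3, now the terminal atom. The product is drawn with no formal charges. C1-C9 is the new bond on the product side, joining the ring carbon to the carbon that was terminal in the reactant. C1-N3 is lost, and with it the link between the ring and nitrogen.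

Electronic energies in the gas phase are used throughout; the geometries come from B3LYP-D3(BJ)/def2-SVP and stay the same at both levels; reaction energies are differences between the reactant and the product, each at its lowest located minimum. This step's reaction energy is -19.3 kcal/mol at B3LYP-D3(BJ)/def2-SVP and -19.7 kcal/mol at ωB97M-V/def2-TZVP; that is a shift of -0.4 kcal/mol. Over 192 counted steps of this class, the median shift is -0.5 kcal/mol and eight of ten fall between -0.6 kcal/mol and -0.3 kcal/mol; among those counted, this step lies inside that span. For a further step in this class, its reaction energy at B3LYP-D3(BJ)/def2-SVP less 0.5 kcal/mol stands for the one at ωB97M-V/def2-TZVP, with a margin of 0.2 kcal/mol, as far as that span reaches from the median; the margin is on the shift between the two levels alone, not on how accurate either level is. Applied to this step, the rule turns -19.3 kcal/mol into -19.8 kcal/mol (less 0.5 kcal/mol); the value computed at ωB97M-V/def2-TZVP is -19.7 kcal/mol, a gap of 0.1 kcal/mol, inside the margin.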